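Bonds first, in this step between a ruthenium complex and an aldehyde: `O=c1c([CH:6]=[O:5])cc2ccccc2n1Cc1ccccc1.[RuH2:4]<-1<-2(<-[C-]#[O+])<-[P](CC[NH:3]1CC[P]2(C(C)C)C(C)C)(C(C)C)C(C)C>>O=c1c([CH2:6][O-:5])cc2ccccc2n1Cc1ccccc1.[RuH+:4]<-1<-2(<-[C-]#[O+])<-[P](C(C)C)(C(C)C)CC[NH:3]2CC[P]1(C(C)C)C(C)C`. By the drawing, C6-H4 forms while Ru4-H4 breaks. The step is a hydride transfer from ruthenium to a carbonyl carbon, which gives an ion pair. At the start Ru4 holds carbon monoxide and an amine pincer with two diisopropylphosphino arms. Ruthenium also carries H4 and another hydride, and the amine nitrogen N3 carries H3. The aldehyde group, C6 with O5, sits on a six-membered lactam ring fused to a benzene ring, and the lactam nitrogen carries a benzyl group. Behind energies and geometries stands a neural network potential, OrbMol v2. The two molecules make up one complex at the start.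

The forecaster was given the structures, the type of step, the method and a remark on the start, and no number. The forecaster reasoned that the hydrides opposite each other on the metal each weakened the bond of the other, which made H4 easy to release. It judged the complex strongly hydridic, as the phosphine arms and the amine were strong donors and the carbon monoxide withdrew only some density. It considered C6 a good acceptor, attached to an electron-poor lactam ring whose carbonyl, it mistakenly thought, helped carry negative charge on the product side, where in fact the saturated C6 cuts the charged O5 off from conjugation with the ring. It took charge separation in the gas phase as the main penalty, and it expected H3 to offset much of that by holding O5, though it reasoned that this contact probably existed already in the starting form and was not all gain. It also counted on the attraction within the pair and on the vacant site that opened on the metal. As charge had to build before that attraction paid off, it expected a low barrier and a saddle point only moderately early.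

Now the calculated path. OrbMol v2 approximates ωB97M-V/def2-TZVPD; a small network trained at this level on like steps corrected the electronic energies. The electronic energies include no zero-point energy, while a hydrogen moves in this step. Gas-phase electronic energy is meant, measured from the starting minimum. The path passes over a saddle point 3.8 kcal/mol above the start. The start is one located arrangement of the partners, in one conformer, which need not be the lowest. The forecast of 8.0 kcal/mol for the barrier ended up 4.2 kcal/mol too high. End minus start comes to 0.0 kcal/mol, and the two count as level.

Next comes the geometry, with the moving bonds taken in turn. At the top of the barrier C6-H4 comes to 1.63 Å. On C6-H4 in the transition structure the forecaster gave 1.75 Å, which is 0.12 Å too long. At the top of the barrier Ru4-H4 reads 1.75 Å. The guess for Ru4-H4 in the transition structure, 1.84 Å, was 0.09 Å too long. Around those bonds, the rest of the picture reads as follows. O5···H3 is 1.81 Å at the top of the barrier, and at the top of the barrier N3-H3 reads 1.03 Å. O5-C6 is 1.25 Å at the top of the barrier, and at the top of the barrier Ru4-N3 comes to 2.18 Å. The angle Ru4-H4-C6 measures 143° at the top of the barrier, and at the top of the barrier the angle N3-H3-O5 comes to 159°.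

The drawing of the end puts a negative charge on O5 and a positive charge on Ru4. At the end H4 still bridges to Ru4, though the drawing shows no bond. H3 stays on N3, and at the end it holds O5 in an ion pair, and its own move was not followed. Keep the following limit in view when you read these figures. No bond lengths are given for the start and the end, as too few were checked. The remaining steps of the cycle were left out.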